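`[CH2:3]=[O+:6][O-:4].CC(=O)N(C)[C:7](C)=[CH2:1]>>CC(=O)N(C)[C@@:7]1(C)[O:4][O:6][CH2:3][CH2:1]1`

`[CH2:3]=[O+:6][O-:4].C[C:7](c1ccccc1)=[CH2:1]>>C[C@:7]1(c2ccccc2)[O:4][O:6][CH2:3][CH2:1]1`

Taken from left to right as drawn, the one reaction is a 1,3-dipolar cycloaddition of a carbonyl oxide to an alkene and so is the other.

Both the acetyl(methyl)amino member and the phenyl member start from the same carbonyl oxide, a chain of three atoms: the methylene carbon C3 is double-bonded to O6, which carries the positive charge, and O6 is bonded to O4, which carries the negative charge. Its partner on the left-hand side of each reaction is an alkene with a methylene end, C1, double-bonded to C7. On the right-hand side stands a single molecule, a saturated five-membered ring of C7, O4, O6, C3 and C1, in that order, with both formal charges gone. Two bonds are new on that side in both members: C3-C1 forms and O4-C7 forms. C3-O6 drops to a single bond, and C1-C7 drops to a single bond.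

The one group that is changed stands on C7. In the acetyl(methyl)amino member, C7 bears the acetyl(methyl)amino group, attached through its nitrogen. In the phenyl member, C7 bears the phenyl group, attached through a ring carbon. On both sides of each reaction the group sits directly on C7, an atom whose bonds change: on the left-hand side C7 is an alkene carbon, and on the right-hand side it is a ring carbon bonded to O4 and C1.

The same structures, optimised at B3LYP-D3(BJ)/def2-SVP, are used for both kinds of energy, and the harmonic frequencies come from that level; lower means further towards the negative; at 1.0 kcal/mol or less apart, two reaction energies are too close to call; both reaction energies are defined alike: the difference between the separate, relaxed molecules of the two sides, with the left-hand side subtracted; the reaction energies compared come from the single level B3LYP-D3(BJ)/def2-SVP, for the gas phase; the conditions behind a free energy are an ideal gas at 1 atm for each molecule, and 298.15 K; where two molecules become one, the free motion of two is traded for vibration in one, and the entropy so lost puts the reaction energy in free energy above the electronic one.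

The acetyl(methyl)amino member has a reaction energy of -71.5 kcal/mol in electronic energy, the phenyl member one of -67.8 kcal/mol, so that the acetyl(methyl)amino member lies 3.7 kcal/mol lower.

For the reaction energy in free energy the calculation returns -52.3 kcal/mol for the acetyl(methyl)amino member and -50.1 kcal/mol for the phenyl member: the acetyl(methyl)amino member is lower in reaction energy by 2.2 kcal/mol.

The difference, the phenyl member's reaction energy less the acetyl(methyl)amino member's, is what a formal exchange would cost or give: the phenyl member's reaction forwards together with the acetyl(methyl)amino member's backwards.

On going from electronic energy to free energy the reaction energy of the acetyl(methyl)amino member shifts by +19.2 kcal/mol, the one of the phenyl member by +17.7 kcal/mol; the difference between the two changes by 1.5 kcal/mol, from +3.7 kcal/mol to +2.2 kcal/mol.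

For this class the count runs over 196 pairs, which draw on 175 reactions: one reaction energy shifts by 17.9 kcal/mol and a pair's difference by 0.4 kcal/mol (median sizes); in eight pairs out of ten the difference changes by 0.8 kcal/mol at most; for the 136 pairs that can be ranked in electronic energy, the ranking in free energy is the same in 121, reversed in none and too close to call in 15; this pair was itself counted.

For one more pair from the class, estimate the difference in free energy by the one in electronic energy; eight times out of ten the two lie within 0.8 kcal/mol; of the 136 ranked pairs the ranking survives in 121; single reaction energies are shifted at least twice as much, 17.9 kcal/mol against 0.4 kcal/mol in the median; whether the harmonic treatment is right in itself, these counts do not say.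

This pair: a change of 1.5 kcal/mol in the difference, outside the 0.8 kcal/mol that covers eight pairs in ten; the acetyl(methyl)amino member stays the lower member, in electronic energy and in free energy.

How often such an estimate holds was counted on some computed cases of the class; for further cases it may hold less often.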